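`C/[N:6]=[C:3](\c1ccco1)[O:1][C:7](C)=O`

N6-C7 has to form and O1-C7 has to break: the acetyl group leaves oxygen and ends up on nitrogen. C3-O1 rises to a double bond and C3-N6 drops to a single bond. The starting material is `C/[N:6]=[C:3](/[O:1][C:7](C)=O)c1ccco1`, with a methyl group on N6, the furan ring on C3 and the acetyl group on O1. The product is `C[C:7](=O)[N:6](C)[C:3](=[O:1])c1ccco1`, where N6 carries the methyl group, the acetyl group and C3. C3 stays bonded to both O1 and N6, and C7 is the atom that changes partners. The furan ring, five atoms as drawn, stands on C3 on both sides, and none of its bonds has to change.

The calculation located the saddle point of this step and the minima on both sides at B3LYP-D3(BJ)/def2-SVP, and each other level here is a single point on those structures. A barrier on a page is always a barrier at some level, and I want each number beside its level before I plan around it. How high is the barrier for this acetyl shift? And how far does the number differ from one level to the next?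

Energies are given in electronic energy at B3LYP-D3(BJ)/def2-SVP in the gas phase, unless something else is named, and a barrier is counted from the reactant at its lowest located minimum. The acetyl shift costs a 17.5 kcal/mol barrier in electronic energy above the reactant at its lowest located minimum at B3LYP-D3(BJ)/def2-SVP in the gas phase. The first single point gives a 17.6 kcal/mol barrier in electronic energy above the reactant at its lowest located minimum at B3LYP/def2-SVP//B3LYP-D3(BJ)/def2-SVP in the gas phase. A second single point returns a 22.3 kcal/mol barrier in electronic energy above the reactant at its lowest located minimum at M06-2X/6-31G(d)//B3LYP-D3(BJ)/def2-SVP in the gas phase. The third calculation arrives at a 19.6 kcal/mol barrier in electronic energy above the reactant at its lowest located minimum at ωB97M-V/def2-TZVP//B3LYP-D3(BJ)/def2-SVP in the gas phase.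

Now the whole change, from starting material to product: what does each level give for it? Starting again with the level of the optimisation, the step has a reaction energy in electronic energy between the separate, relaxed molecules of the two sides at B3LYP-D3(BJ)/def2-SVP in the gas phase that comes to -18.5 kcal/mol. The first single point has a reaction energy in electronic energy between the separate, relaxed molecules of the two sides at B3LYP/def2-SVP//B3LYP-D3(BJ)/def2-SVP in the gas phase that comes to -17.2 kcal/mol. Next comes a reaction energy in electronic energy between the separate, relaxed molecules of the two sides at M06-2X/6-31G(d)//B3LYP-D3(BJ)/def2-SVP in the gas phase that comes to -16.6 kcal/mol. The last entry for the step is a reaction energy in electronic energy between the separate, relaxed molecules of the two sides at ωB97M-V/def2-TZVP//B3LYP-D3(BJ)/def2-SVP in the gas phase that comes to -15.9 kcal/mol.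

Back to the barrier, the number a chemist planning this step looks at. What separates each single point from the level of the optimisation, taken in the same order?

Going from B3LYP-D3(BJ)/def2-SVP to B3LYP/def2-SVP//B3LYP-D3(BJ)/def2-SVP, in electronic energy in the gas phase, moves the barrier, counted from the reactant at its lowest located minimum, by 0.1 kcal/mol, which counts as about the same. For the second single point, going from B3LYP-D3(BJ)/def2-SVP to M06-2X/6-31G(d)//B3LYP-D3(BJ)/def2-SVP, in electronic energy in the gas phase, raises the barrier, counted from the reactant at its lowest located minimum, by 4.8 kcal/mol. For the third, going from B3LYP-D3(BJ)/def2-SVP to ωB97M-V/def2-TZVP//B3LYP-D3(BJ)/def2-SVP, in electronic energy in the gas phase, raises the barrier, counted from the reactant at its lowest located minimum, by 2.1 kcal/mol.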